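From `C[C:7]([C:1](=O)[OH:4])=[CH2:5]>>C[C:7](=[C:1]=O)[CH2:5][OH:4]`: make C5-O4, break C1-O4. The steps of one class all share one pattern of changing bonds between the same elements; in this step a carbon-oxygen bond forms, a carbon-oxygen bond breaks, a carbon-carbon single bond becomes a double bond and a carbon-carbon double bond becomes a single bond; the members are steps that start from one molecule, taken from two public data sets and computed anew. Of a structure only the changing bonds, and which of them have an atom in common, decide on membership; 10 non-hydrogen atoms is the largest member's size.

The reactant is a carboxylic acid with a carbon-carbon double bond on the carbon next to the acid carbon. C1 is the acid carbon: it carries the carbonyl oxygen, the hydroxyl oxygen O4 with its hydrogen, and C7. C7 carries a methyl group and is double-bonded to C5, a terminal methylene carbon with two hydrogens. The three carbons C1, C7 and C5 make a chain, with O4 on one end of it, and the hydroxyl group passes from that end to the other, C5. C7-C5 drops to a single bond and C1-C7 rises to a double bond. At the saddle point the reacting atoms C1, C7, C5 and O4 form a ring of four atoms. The product is a ketene: C1 now bears C7 and the carbonyl oxygen, a double bond to each, and C5 bears O4 as a hydroxyl group, with its two hydrogens beside it. Neither side carries a formal charge.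

The geometries come from B3LYP-D3(BJ)/def2-SVP; the barriers, electronic energies in the gas phase, count from the minimum at the reactant end of the path. 67.5 kcal/mol at B3LYP/def2-SVP, 67.9 kcal/mol at B3LYP-D3(BJ)/def2-SVP: this step's barrier moves by +0.4 kcal/mol between the two. For that change the class's median is -0.4 kcal/mol over 302 steps computed alike; eight of ten lie between -1.1 kcal/mol and +0.2 kcal/mol; this step lies over the upper end of that span. A small median move, -0.4 kcal/mol: the allowance is what to mind; for a next step computed alike expect the barrier at B3LYP-D3(BJ)/def2-SVP within 0.7 kcal/mol of its barrier at B3LYP/def2-SVP plus the class's median: in the class itself that held for eight of ten or more of the steps. With nothing added this step's barriers at B3LYP/def2-SVP and at B3LYP-D3(BJ)/def2-SVP lie 0.4 kcal/mol apart; the sum with the median, 67.1 kcal/mol, is 0.8 kcal/mol off, outside the allowance; for this one step adding the median widens the miss. This step is one of the 302 steps counted.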